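The bonds to be made in `FC(F)(F)[C:8]#[N+:2][S-:5].C1C[C:4](=[O:9])C1>>FC(F)(F)[C:8]1=[N:2][S:5][O:9][C:4]12CCC2` are C8-C4 and S5-O9, and the multiple bonds that give way are C8-N2 and C4-O9. As drawn, from left to right, this step is a 1,3-dipolar cycloaddition of a nitrile sulfide to a carbonyl group. This way round is one of two ways in which these two partners could add; calculation alone does not settle which way such partners take in an experiment. In the nitrile sulfide, a trifluoromethyl group stands on C8, C8 is triple-bonded to N2, and N2 carries S5. N2 bears the formal positive charge and S5 the formal negative charge. The other partner is cyclobutanone, a four-membered carbon ring with a ketone group. Its carbonyl carbon C4 holds O9 by a double bond and has two methylene groups as neighbours. The product is one neutral molecule with two rings that share a single carbon: a new five-membered ring and the four-membered ring of the ketone. The new ring runs C8, N2, S5, O9, C4 and back to C8. C8-C4 is the new bond between the two carbons, and S5-O9 is the new bond between sulfur and oxygen. C4-O9 drops to a single bond. C8-N2 is drawn triple on the left and double on the right. C4 is the carbon shared by the two rings, and it bears O9, C8 and its two methylene neighbours. By reaction energy is meant the difference between the separate, relaxed molecules of the two sides; both levels are run on one set of geometries, from B3LYP-D3(BJ)/def2-SVP; the energies are electronic, in the gas phase. For this step the calculation gives a reaction energy of -14.6 kcal/mol at B3LYP/def2-SVP and of -22.5 kcal/mol at B3LYP-D3(BJ)/def2-SVP: the reaction energy shifts by -7.9 kcal/mol. Over 63 counted steps of this class, shifts run from -9.4 kcal/mol to -5.6 kcal/mol in eight cases of ten, with a median of -7.3 kcal/mol; this step is not among those counted; it lies inside that span. Given a further step of the class, the reaction energy at B3LYP-D3(BJ)/def2-SVP is estimated as the one at B3LYP/def2-SVP less 7.3 kcal/mol, usually to within 2.1 kcal/mol, as far as that span reaches from the median; what the margin covers is the shift's spread among the counted steps, not the error of either level. On this step: -14.6 kcal/mol less 7.3 kcal/mol gives -21.9 kcal/mol; the value computed at B3LYP-D3(BJ)/def2-SVP is -22.5 kcal/mol, a gap of 0.6 kcal/mol, inside the margin.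

How often such an estimate holds was counted on some computed cases of the class; for further cases it may hold less often.

B3LYP-D3(BJ)/def2-SVP puts this step's reaction energy too high: on the same geometries ωB97M-V/def2-TZVP gives -33.7 kcal/mol.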